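What exactly changes in this molecule from one side of the step to the other, bond by bond?

Let us start with the drawing, where a silyl group and an oxygen sit on one carbon: `COC(=O)C[C:1](=[O:9])[SiH3:8]>>COC(=O)C[C:1][O:9][SiH3:8]`. As drawn, from left to right, this step is a 1,2-shift of silicon from carbon to oxygen in an acylsilane. On the left stands the acylsilane `COC(=O)C[C:1](=[O:9])[SiH3:8]`, a methyl ester whose methylene group is joined to the carbonyl carbon C1. That carbon has a double bond to O9 and a single bond to Si8, and three hydrogens sit on Si8. On the right stands `COC(=O)C[C:1][O:9][SiH3:8]`, with the same atoms in a new connection. Si8-O9 forms, which makes O9 a bridge between C1 and Si8. Si8-C1 breaks. C1-O9 drops to a single bond. C1 ends up with two bonds and no hydrogen, neutral as drawn: a carbene carbon.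

The geometries, the harmonic frequencies and the energies all come from one level, B3LYP-D3(BJ)/def2-SVP in the gas phase; the two reaction energies told here are taken between the reactant and the product, each at its lowest located minimum, as the product side's energy less the reactant side's; the class is one in which one molecule becomes another; each species counts as an ideal gas at 1 atm, 298.15 K. A correction of -1.1 kcal/mol leads from this step's reaction energy of 35.9 kcal/mol in electronic energy to 34.8 kcal/mol in free energy. By itself the entropy term is -0.6 kcal/mol: no molecule is gained or lost, so little free motion is traded for vibration or back; the rest of the correction, -0.5 kcal/mol, is zero-point energy and thermal enthalpy. Class aside, over 14,077 computed steps in which one molecule becomes another, none larger than 26 non-hydrogen atoms, the corrections have their median at 0.0 kcal/mol; -1.7 kcal/mol to +2.8 kcal/mol holds four in five; a step of an unknown class can go by its electronic reaction energy alone, give or take 2.8 kcal/mol. Counting this class alone, 105 steps give a median correction of -0.8 kcal/mol, four in five between -1.5 kcal/mol and -0.1 kcal/mol; the step told here stands inside that range. The reaction energy in free energy of a further step of this class is estimated by its electronic reaction energy less 0.8 kcal/mol, the margin being 0.7 kcal/mol, as far as that range reaches from the median; the two margins come from how far the corrections scatter; the error of the level itself is in neither. Worked on this step, the rule by the count of molecules keeps 35.9 kcal/mol; computed: 34.8 kcal/mol; 1.1 kcal/mol apart, inside the count's margin of 2.8 kcal/mol. By the class's rule the estimate is 35.9 kcal/mol less 0.8 kcal/mol, or 35.1 kcal/mol: a gap of 0.3 kcal/mol to the computed 34.8 kcal/mol, inside that rule's margin of 0.7 kcal/mol; here the class's rule comes nearer.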